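Start with the groups at the reacting atoms, as drawn: `CC[CH:1]=[C:5]=O.CC[C:6](C)=[C:3]=O>>CC[C@@H:1]1[C:5](=O)[C@:6](C)(CC)[C:3]1=O`. The step drawn here, read from left to right, is a [2+2] cycloaddition of two ketenes to a cyclobutane-1,3-dione. One ketene, `CC[CH:1]=[C:5]=O`, has an ethyl group and one hydrogen on C1, and C5 beside it is the ketene carbon that bears the oxygen. The other ketene, `CC[C:6](C)=[C:3]=O`, has an ethyl group and a methyl group on C6, with no hydrogen there, and C3 beside it is its oxygen-bearing carbon. Two bonds form, each from one molecule to the other. C1-C3 forms between the hydrogen-bearing end of one ketene and the oxygen-bearing carbon of the other. C5-C6 forms between the oxygen-bearing carbon of the hydrogen-bearing ketene and the carbon that carries the ethyl and methyl groups. C1-C5 drops to a single bond, and C6-C3 drops to a single bond. The product is `CC[C@H:1]1[C:3](=O)[C@@:6](C)(CC)[C:5]1=O`, a four-membered ring bonded in the sequence C1, C5, C6, C3, with the carbonyl carbons C5 and C3 separated by C1 on one side and C6 on the other. Each barrier stands above the separated molecules; the geometries are those optimised in the gas phase, and a solvent model enters by single-point energies on them; the barriers told here are electronic energies, all at B3LYP-D3(BJ)/def2-SVP. From the gas phase to a conductor-like polarizable continuum model of acetonitrile this step's barrier goes from 16.5 kcal/mol to 10.0 kcal/mol: the change of medium shifts the barrier by -6.5 kcal/mol. Among the steps counted for the class, 45 in all, the median shift of the barrier is -4.7 kcal/mol; eight of ten lie between -6.5 kcal/mol and -3.3 kcal/mol; this step belongs to those counted and lies at the lower edge of that span. Where a further step of this class comes in, the class's rule gives that step's barrier in the conductor-like model of acetonitrile as the one in the gas phase less 4.7 kcal/mol, in most cases within 1.8 kcal/mol, the farthest that the span runs from its median; such a margin leaves the continuum model's own error aside. With this step's own numbers the rule reads 16.5 kcal/mol less 4.7 kcal/mol, or 11.8 kcal/mol, beside 10.0 kcal/mol computed in the conductor-like model of acetonitrile, so that 1.8 kcal/mol lies between the two, inside the margin; had nothing been taken off, 6.5 kcal/mol would lie between the two.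

How often such an estimate holds was counted on some computed cases of the class; for further cases it may hold less often.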